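`C=[CH:3][O:1][C:8](O)(O)[O:4]C`

The bonds to be made and broken all run between the labelled atoms C3, O1, C8 and O4 of `C=[CH:3][O:1][C:8](O)(O)[O:4]C>>O[C:8](O)=[O:1].C=[CH:3][O:4]C`. The steps of one class all share one pattern of changing bonds between the same elements; in this step a carbon-oxygen bond forms, two carbon-oxygen bonds break and a carbon-oxygen single bond becomes a double bond; the members are steps that start from one molecule, taken from two public data sets and computed anew. The sorting looks at the changing bonds and at which of them share an atom, at nothing beyond in the molecule; the members hold up to 10 non-hydrogen atoms. The starting molecule `C=[CH:3][O:1][C:8](O)(O)[O:4]C` is built round C8, a carbon with four oxygens on it by single bonds. Two of them are hydroxyl groups. Of the other two, O4 carries a methyl group and O1 carries C3. C3 is the inner carbon of a vinyl group: it bears one hydrogen and stands in a double bond to a terminal methylene carbon. On the side of C3, C3-O1 breaks and C3-O4 forms. On the side of C8, C8-O4 breaks and C8-O1 rises to a double bond. At the saddle point the reacting atoms stand in a ring of four atoms: C3, O1, C8, O4 and back to C3. One molecule gives two. The products are `[O:1]=[C:8](O)O`, carbonic acid, with a new carbonyl group at C8 whose oxygen is O1, and `C=[CH:3][O:4]C`, methyl vinyl ether, in which O4 now bears C3 and the methyl group. The two barriers are taken from the minimum at the reactant end of the path; one level serves throughout, B3LYP-D3(BJ)/def2-SVP in the gas phase, for geometries and harmonic frequencies too; in this class one molecule passes through the saddle point. Zero-point energy is what a molecule's vibrations keep at absolute zero; a barrier takes in its change from starting point to saddle point. This step's barrier goes from 57.2 kcal/mol in electronic energy to 54.9 kcal/mol with zero-point energy: by -2.3 kcal/mol. Over 110 counted steps of the class: a median correction of -2.7 kcal/mol, -3.4 kcal/mol to -1.6 kcal/mol for four in five; this step's correction lies inside that range. With 2.7 kcal/mol taken off, the electronic barrier met the barrier with zero-point energy within 1.1 kcal/mol in at least four of five counted steps; the same serves for a further step of the class. What the median correction gives here, 54.5 kcal/mol, misses the computed 54.9 kcal/mol by 0.4 kcal/mol: inside the margin.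

How often such an estimate holds was counted on some computed cases of the class; for further cases it may hold less often.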